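How high is the barrier of this step, and how much does that number depend on the level of theory?

Begin with the ring of atoms in which the bonds change, and take it from the reaction as drawn: `O=C[C:6]([CH:4]=[CH2:9])=[CH2:8].c1cc(C[CH:5]=[O:2])ccn1>>O=C[C:6]1=[CH:4][CH2:9][C@H:5](Cc2ccncc2)[O:2][CH2:8]1`. At the saddle point the reacting atoms C9, C4, C6, C8, O2 and C5 form a ring of six atoms, and the transition state is exo. As drawn, from left to right, this step is a hetero-Diels-Alder reaction of a diene with a heterodienophile.

Now walk round those atoms with the drawing in front of you. Two bonds form: C9-C5 and C8-O2. C5-O2 drops to a single bond. C9-C4 drops to a single bond, C6-C8 drops to a single bond, and C4-C6 rises to a double bond. The formyl group stays on C6, and C5 keeps its methylene link to the nitrogen ring.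

The drawing gives you all of that, and two questions remain open. How high does the saddle point lie above the two separated molecules? And what number comes from the same structures at another level?

You need to know where the structures come from. The saddle point and the minima on both sides were optimised at B3LYP-D3(BJ)/def2-SVP, and every other level here is a single point on those structures. One convention before any energy: unless something else is named, an energy here is an electronic energy at B3LYP-D3(BJ)/def2-SVP in the gas phase and a barrier is counted from the separated molecules. For this step the calculation gives a 15.0 kcal/mol barrier above the separated molecules, in electronic energy at B3LYP-D3(BJ)/def2-SVP in the gas phase.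

Change the basis set on those geometries, and the result is an 18.3 kcal/mol barrier above the separated molecules, in electronic energy at B3LYP-D3(BJ)/def2-TZVP//B3LYP-D3(BJ)/def2-SVP in the gas phase. Change the functional as well, on the same geometries, and the result is a 21.4 kcal/mol barrier above the separated molecules, in electronic energy at ωB97X-D/def2-TZVP//B3LYP-D3(BJ)/def2-SVP in the gas phase.

What about the product side? Taking the levels in the same order, the calculation arrives at a -32.7 kcal/mol reaction energy between the separate, relaxed molecules of the two sides, in electronic energy at B3LYP-D3(BJ)/def2-SVP in the gas phase. The single point with the changed basis set has a -26.2 kcal/mol reaction energy between the separate, relaxed molecules of the two sides, in electronic energy at B3LYP-D3(BJ)/def2-TZVP//B3LYP-D3(BJ)/def2-SVP in the gas phase. The single point with the changed functional as well has a -32.4 kcal/mol reaction energy between the separate, relaxed molecules of the two sides, in electronic energy at ωB97X-D/def2-TZVP//B3LYP-D3(BJ)/def2-SVP in the gas phase.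

Now set each single point beside the geometry's own level, barrier against barrier. From B3LYP-D3(BJ)/def2-SVP to B3LYP-D3(BJ)/def2-TZVP//B3LYP-D3(BJ)/def2-SVP the barrier, counted from the separated molecules, rises by 3.3 kcal/mol; both barriers are in electronic energy in the gas phase. For the remaining single point, from B3LYP-D3(BJ)/def2-SVP to ωB97X-D/def2-TZVP//B3LYP-D3(BJ)/def2-SVP the barrier, counted from the separated molecules, rises by 6.4 kcal/mol; both barriers are in electronic energy in the gas phase.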